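What happens to this silicon compound along its reaction path, and how high is the climb?

Look at what sits around the reacting atoms in `C[SiH:9](C)[CH2:1][C:5](c1cccc(Br)c1)=[O:3]>>C[SiH:9](C)[O:3][C:5](c1cccc(Br)c1)=[CH2:1]`. On the left, Si9 carries two methyl groups and a hydrogen, and it is bonded to C1, a methylene carbon. Next to C1 stands C5, the carbonyl carbon, which holds O3 and a meta-bromophenyl ring. On the right, Si9 sits on O3, O3 stays on C5, and C1 is a methylene end doubly bonded to C5. So Si9-O3 forms and Si9-C1 breaks. C5-O3 drops to a single bond, and C1-C5 rises to a double bond.

As drawn, from left to right, this step is a 1,3-shift of a silyl group from carbon to oxygen.

From these structures alone, one would expect silicon to expand its coordination readily. The forecaster reasoned that O3 would begin to coordinate to Si9 before the Si9-C1 bond weakened. It concluded that Si9-O3 would change before Si9-C1. The forecaster pictured one transition state with Si9 bridged between C1 and O3. It expected the path to run in a single concerted stage. The forecaster expected the stronger silicon-oxygen bond to put the product on the lower side. It judged that the transition state should therefore sit at a central position. The forecaster also expected the bridged arrangement to cost real energy, and it guessed a value for the barrier.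

Now let us follow the path from the reactant end. Barriers are counted from the minimum at the reactant end of the path; unless something else is named they are given in electronic energy, in the gas phase, at B3LYP-D3(BJ)/def2-SVP. The bond orders are of Wiberg's kind, in the IAO basis and the charges are IAO charges.

Start with Si9 and its two partners, O3 and C1. 2% into the stretch of the path in which the bonds change, the electronic energy at B3LYP-D3(BJ)/def2-SVP in the gas phase stands at 9.3 kcal/mol above the minimum at the reactant end of the path; Si9-O3 is 2.58 Å long (bond order 0.06), Si9-C1 is 1.93 Å long (0.82).

Where does the transition state lie? The transition state lies at 62% of the stretch of the path in which the bonds change. The blind forecast that the transition state would be central holds: judged by how far the bond changes have come at the transition state, 55% on average (under 40% early, over 60% late), the transition state is central; the per cent of the stretch says where it lies on the way, which is another measure.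

Now look again at Si9-O3 and Si9-C1. 62% into the stretch of the path in which the bonds change, the electronic energy at B3LYP-D3(BJ)/def2-SVP in the gas phase stands at 31.2 kcal/mol above the minimum at the reactant end of the path; Si9-O3 is 1.97 Å long (bond order 0.42), Si9-C1 is 2.25 Å long (0.40). The point at 62% of that stretch is not the path's end: its energy stands 38.7 kcal/mol above the minimum at the product end of the path. The step has a reaction energy of -7.5 kcal/mol in electronic energy between the minima at the two ends of the path at B3LYP-D3(BJ)/def2-SVP in the gas phase.

How high is the climb to that transition state? The calculation gives a 27.7 kcal/mol barrier in electronic energy above the minimum at the reactant end of the path at ωB97M-V/def2-TZVP//B3LYP-D3(BJ)/def2-SVP in the gas phase. It also gives a 31.2 kcal/mol barrier in electronic energy above the minimum at the reactant end of the path at B3LYP-D3(BJ)/def2-SVP in the gas phase. The blind forecast of 28.0 kcal/mol for the barrier in electronic energy above the minimum at the reactant end of the path at B3LYP-D3(BJ)/def2-SVP in the gas phase came out 3.2 kcal/mol too low.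

Do the two silicon bonds change together or one after the other? Si9-O3 reaches half of its change at 58% of the stretch of the path in which the bonds change, and Si9-C1 reaches half of its change at 59% of that stretch. At the transition state, Si9-O3 and Si9-C1 are about equally far along. The blind forecast that Si9-O3 would change before Si9-C1 along the path stays open: the calculation does not settle it.

On the shape of the whole path, the forecast that the path would run in one stage holds: the path has a single stage.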